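The step as drawn is `CC(C)[C:7]([O:6][CH2:1][CH:9]=[CH2:3])=[S:5]>>CC(C)[C:7](=[O:6])[S:5][CH2:3][CH:9]=[CH2:1]`. On the left, C7 carries an isopropyl group, a single bond to O6 and a double bond to S5. O6 in turn bears an allyl chain through C1, a methylene carbon; C9 is the middle carbon of that chain, and C3 is its terminal methylene carbon, joined to C9 by a double bond. On the right, the same chain hangs on S5, now through C3, and its double bond lies between C9 and C1. The isopropyl group stays on C7 on both sides of the arrow, and C9 stays bonded to C1 and C3. The step drawn here, read from left to right, is a concerted [3,3] rearrangement of an O-allylic thiono compound to the S-allylic thiolo compound. Reading the two sides against each other, S5-C3 forms and O6-C1 breaks. C7-O6 rises to a double bond and S5-C7 drops to a single bond; C1-C9 rises to a double bond and C9-C3 drops to a single bond. The oxygen and the sulfur thus trade roles: O6 becomes the doubly bonded atom on C7, and S5 becomes the atom that carries the chain. The atoms S5, C7, O6, C1, C9 and C3 lie in one chain, and the new bond S5-C3 joins its two ends, so the reacting atoms form a ring of six atoms. In the calculation that ring is a boat at the transition state.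

Unless something else is named, an energy here is an electronic energy at B3LYP-D3(BJ)/def2-SVP in the gas phase, and a barrier is counted from the minimum at the reactant end of the path. By bond order is meant the Wiberg bond order in the IAO basis. Two bonds are read along the path, S5-C3 and O6-C1, each by its length and its bond order. 3% into the stretch of the path in which the bonds change, the electronic energy at B3LYP-D3(BJ)/def2-SVP in the gas phase stands at 15.7 kcal/mol above the minimum at the reactant end of the path; S5-C3 is 2.76 Å long (bond order 0.06), O6-C1 is 1.50 Å long (0.85). Where on the path does the transition state lie? The transition state comes at 37% of the stretch of the path in which the bonds change. What do S5-C3 and O6-C1 look like at that point? 37% into the stretch of the path in which the bonds change, the electronic energy at B3LYP-D3(BJ)/def2-SVP in the gas phase stands at 27.6 kcal/mol above the minimum at the reactant end of the path; S5-C3 is 2.54 Å long (bond order 0.34), O6-C1 is 1.89 Å long (0.44). How far have these two bonds come, by bond order? The two forming and breaking bonds have made 43% of their change in bond order at the transition state, on average: by that measure (under 40% early, over 60% late) it is central; where it lies on the way, in per cent of the stretch, is another measure. The path has a single stage. How high is the barrier? The calculation gives a barrier in electronic energy above the minimum at the reactant end of the path at B3LYP-D3(BJ)/def2-SVP in the gas phase that comes to 27.6 kcal/mol. Beside it stands a barrier in electronic energy above the minimum at the reactant end of the path at ωB97M-V/def2-TZVP//B3LYP-D3(BJ)/def2-SVP in the gas phase that comes to 32.8 kcal/mol. On the product side of the transition state, S5 and C3, O6 and C1 are the atoms to read once more. 97% into the stretch of the path in which the bonds change, the electronic energy at B3LYP-D3(BJ)/def2-SVP in the gas phase stands at 6.4 kcal/mol above the minimum at the reactant end of the path; S5-C3 is 1.99 Å long (bond order 0.89), O6-C1 is 2.43 Å long (0.03). At 97% of that stretch the path is not yet at its end: the energy there lies 18.0 kcal/mol above the minimum at the product end of the path. The computed step has a reaction energy of -11.6 kcal/mol in electronic energy between the minima at the two ends of the path at B3LYP-D3(BJ)/def2-SVP in the gas phase.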